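`C[C:1](C)([S@@+:8](c1cc(F)cc(F)c1)[CH2-:6])[CH3:9]`

The sulfur atom S8 of the reactant carries a formal positive charge and bears three groups: a phenyl ring with two fluorine atoms, both meta to the sulfur; a tert-butyl group, attached through C1; and a methylene end, C6, with a formal negative charge. The reaction as drawn is `C[C:1](C)([S@@+:8](c1cc(F)cc(F)c1)[CH2-:6])[CH3:9]>>Fc1cc(F)cc([S:8][CH3:6])c1.C[C:1](C)=[CH2:9]`. The step drawn here, read from left to right, is an alpha',beta elimination of a free sulfonium ylide over five centres, the ylide carbon taking the beta hydrogen, giving an alkene and a sulfide. The left side holds one molecule, `[CH2-:6][S@+:8](c1cc(F)cc(F)c1)[C:1](C)(C)[CH3:9]`, and S8 is a stereocentre in it, drawn with one configuration. The right side holds two molecules, the sulfide `[CH3:6][S:8]c1cc(F)cc(F)c1` and the alkene `[CH2:9]=[C:1](C)C`. New on the product side is the H9-C6 bond, which makes C6 the carbon of a methyl group on sulfur. Gone are the H9-C9 bond and the C1-S8 bond. On the left, S8 has three bonds to carbon and a formal positive charge; on the right, it has two bonds to carbon and is neutral, as is C6. The C9-C1 bond rises to a double bond. C9 is one of the three methyl carbons of the tert-butyl group on the left and the methylene end of the alkene on the right, and C1 bears two methyl groups on both sides. Both reaction energies are taken between the separate, relaxed molecules of the two sides, the reactant side's energy being taken off the product side's; geometries, harmonic frequencies and energies are all computed at B3LYP-D3(BJ)/def2-SVP in the gas phase; in this class one molecule becomes two. This step's reaction energy: -33.6 kcal/mol in electronic energy, -34.6 kcal/mol with zero-point energy; the correction is -1.0 kcal/mol. Every vibration keeps some energy even at absolute zero, its zero-point energy; one molecule ends as two, so some vibrations have turned into free motion, and the product side holds less zero-point energy. Leaving the class aside and counting all 8,144 computed steps in which one molecule becomes two, none larger than 24 non-hydrogen atoms, the corrections have their median at -3.8 kcal/mol; -5.0 kcal/mol to -2.4 kcal/mol holds four in five; a step of an unknown class can go by this: take 3.8 kcal/mol off its electronic reaction energy, give or take 1.4 kcal/mol. For the 50 steps counted in this class alone the correction has a median of -1.2 kcal/mol and spans -1.7 kcal/mol to -1.0 kcal/mol in four cases of five; this step's own correction lies at the upper end of that range. On a further step of the class the estimate of the reaction energy with zero-point energy is its electronic reaction energy less 1.2 kcal/mol, give or take 0.5 kcal/mol, that range's farthest reach from its median; the two margins come from how far the corrections scatter; the error of the level itself is in neither. On this step the coarser rule gives -37.4 kcal/mol against -34.6 kcal/mol computed: 2.8 kcal/mol apart, outside the coarser rule's margin of 1.4 kcal/mol. By the class's median, -33.6 kcal/mol less 1.2 kcal/mol, the estimate for this step is -34.8 kcal/mol: a gap of 0.2 kcal/mol to the computed -34.6 kcal/mol, inside the class's margin of 0.5 kcal/mol; the nearer estimate is the class's.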